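Which groups sit at the reacting atoms? In `N#CC[N:7]=[N+:2]=[N-:3]` a chain of three nitrogens runs N7, N2, N3. N7 carries a cyanomethyl group, a methylene joined to a cyano group. N2, in the middle, bears the positive formal charge, and N3, the open end with no substituent, bears the negative one. In `CC(C)O[CH:5]=[CH2:4]` a double bond joins C4 and C5. C5 carries an isopropoxy group through its oxygen, along with one hydrogen. C4 is a methylene end with two hydrogens and no other substituent.

What is the whole change as drawn? It is `N#CC[N:7]=[N+:2]=[N-:3].CC(C)O[CH:5]=[CH2:4]>>CC(C)O[C@@H:5]1[N:3]=[N:2][N:7](CC#N)[CH2:4]1`. As drawn, from left to right, this step is a 1,3-dipolar cycloaddition of an azide to an alkene.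

Which new bonds join the two molecules? Two bonds form. N7-C4 is a new bond from the substituted end of the azide to the methylene end of the alkene. N3-C5 is a new bond from the open end of the azide to the carbon that carries the oxygen.

What happens to the bonds already there? N7-N2 drops to a single bond, and C4-C5 drops to a single bond. N2-N3 is drawn double on both sides of the arrow, and the formal charges on N2 and N3 are gone in the product. The cyano and isopropoxy groups keep all their bonds as drawn.

What is new in the product, `CC(C)O[C@H:5]1[CH2:4][N:7](CC#N)[N:2]=[N:3]1`? A ring of five atoms, three nitrogens and two carbons, now joins the two former molecules. N7 bears the cyanomethyl group and three single bonds. C5 is now a stereocentre bearing the isopropoxy group and one hydrogen, and C4 is a methylene of the ring.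

Electronic energies in the gas phase, barriers from the separated molecules; both levels on geometries from B3LYP-D3(BJ)/def2-SVP.

20.5 kcal/mol at B3LYP/def2-SVP, 14.9 kcal/mol at B3LYP-D3(BJ)/def2-SVP: this step's barrier moves by -5.6 kcal/mol between the two. Its class, 443 steps computed alike, has a median of -7.8 kcal/mol for that change, with eight of ten from -9.4 kcal/mol to -6.3 kcal/mol: this step lies over the upper end of that span. The barrier at B3LYP/def2-SVP with the class's median added came within 1.6 kcal/mol of the barrier at B3LYP-D3(BJ)/def2-SVP in eight of ten or more of these steps: allow for as much on a next step of the class. For this step the sum did not come within the allowance: 12.7 kcal/mol, 2.2 kcal/mol from its barrier at B3LYP-D3(BJ)/def2-SVP.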